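Start with what sits on the sulfur, in the reaction as drawn: `CC(C)[S@@:2]([CH2:4][CH:9]=[CH2:7])=[O:3]>>CC(C)[S:2][O:3][CH2:7][CH:9]=[CH2:4]`. As drawn, from left to right, this step is a [2,3]-sigmatropic rearrangement of an allylic sulfoxide or selenoxide (the Mislow-Evans type).

What does S2 carry in the reactant? Three groups are drawn on it: an isopropyl group, O3 on a double bond, and the methylene carbon C4. The configuration at S2 is drawn as defined. And what stands next to the reacting atoms? C4 is bonded to the carbon C9, and C9 is doubly bonded to C7, a terminal methylene. The allyl chain carries no substituent: C4 has two hydrogens beside its bond to sulfur, C9 has one, and C7 has two. Does anything happen to the isopropyl group? Its bonds stay as drawn on both sides of the arrow, and it remains on S2.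

Which bonds have to change? Look at the two ends of the allyl chain. At the sulfur end, C4-S2 breaks. At the opposite end, C7-O3 forms. Inside the chain, C9-C4 rises to a double bond and C7-C9 drops to a single bond, and S2-O3 drops to a single bond as well. How many atoms take part? Five: S2, O3, C7, C9 and C4. At the saddle point these reacting atoms form a ring of five atoms.

What is new in the product? O3 now stands between S2 and C7, S2 bears only the isopropyl group and O3, with no configuration drawn, and C4 is a terminal methylene on the new double bond to C9.

The geometries come from B3LYP-D3(BJ)/def2-SVP; the barriers, electronic energies in the gas phase, count from the reactant at its lowest located minimum. -0.3 kcal/mol: by so much this step's barrier moves from B3LYP/def2-SVP, 15.1 kcal/mol, to B3LYP-D3(BJ)/def2-SVP, 14.8 kcal/mol. The 63 steps of its class computed alike show -0.8 kcal/mol in the median for that change, eight of ten between -1.4 kcal/mol and 0.0 kcal/mol: this step lies inside that span. What to allow for on a next step of this class computed alike: 0.8 kcal/mol around the barrier at B3LYP/def2-SVP with the class's median added, as in eight of ten or more of these steps. This step's own sum, 14.3 kcal/mol, misses its barrier at B3LYP-D3(BJ)/def2-SVP by 0.5 kcal/mol: within the allowance; without the median added the miss is 0.3 kcal/mol; this step is one of the 63 steps counted. B3LYP-D3(BJ)/def2-SVP puts this step's barrier too low: on the same geometries ωB97M-V/def2-TZVP gives 27.4 kcal/mol.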